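`N[C:5](C(=O)O)([C-:3]=[NH2+:8])[CH3:9]`

The bond to make is C9-C3 and the bond to break is C9-C5, and here is the step as drawn: `N[C:5](C(=O)O)([C-:3]=[NH2+:8])[CH3:9]>>N/[C:5](C(=O)O)=[C:3](\[NH2:8])[CH3:9]`. Sorted by what happens to the bonds, this step stands with steps that start from one molecule, from a public data set, recomputed alike, in which likewise a carbon-carbon bond forms, a carbon-carbon bond breaks, a carbon-carbon single bond becomes a double bond and a carbon-nitrogen double bond becomes a single bond. In the steps of one class the same bonds change and the same ones share an atom; the members have at most 10 non-hydrogen atoms.

Look at the reactant with me. What do you find at C5? Four groups: an amino group, a carboxylic acid group, the methyl carbon C9, and C3. And what is C3? It carries no hydrogen, it bears a formal negative charge, and it is joined to just two atoms, C5 and N8. N8 bears two hydrogens and a formal positive charge, and the drawing gives it a double bond to C3. You are looking at a neutral molecule with its two formal charges on neighbouring atoms.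

What does the methyl group do? It shifts from C5 to the neighbouring C3. C3-N8 drops to a single bond, and C3-C5 rises to a double bond. At the saddle point, three of the four labelled atoms form a ring, and the fourth lies outside it.

What is new in the product? The formal charges are gone. C5 now bears its double bond to C3, and C3 bears the methyl group and the amino group of N8. The drawing puts the two amino groups on the same side of that double bond.

Barriers from the minimum at the reactant end of the path, in electronic energy, in the gas phase, on geometries optimised at B3LYP-D3(BJ)/def2-SVP. This step's barrier is 37.5 kcal/mol at M06-2X/def2-TZVP and 39.4 kcal/mol at ωB97M-V/def2-TZVP: it moves by +1.9 kcal/mol. The class's own record, 137 steps computed alike: a median move of +2.1 kcal/mol, eight of ten from +1.2 kcal/mol to +2.8 kcal/mol: this step lies inside that span. For a next step computed alike expect the barrier at ωB97M-V/def2-TZVP within 0.9 kcal/mol of its barrier at M06-2X/def2-TZVP plus the class's median: in the class itself that held for eight of ten or more of the steps. With nothing added this step's barriers at M06-2X/def2-TZVP and at ωB97M-V/def2-TZVP lie 1.9 kcal/mol apart; the class's median added gives a sum of 39.6 kcal/mol, 0.2 kcal/mol away: within the allowance. The 137 steps counted include this step.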